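`C[C:3]([O:8][CH2:1][CH:6]=[CH2:4])=[S:5]`

A: Start with C3. It bears a methyl group, a double bond to S5 and a single bond to O8. O8 carries the allyl chain through its methylene carbon C1, and the chain runs on to C6 and the terminal C4.

B: Write out the whole step, please.

A: `C[C:3]([O:8][CH2:1][CH:6]=[CH2:4])=[S:5]>>C[C:3](=[O:8])[S:5][CH2:4][CH:6]=[CH2:1]`

A: As drawn, from left to right, this step is a concerted [3,3] rearrangement of an O-allylic thiono compound to the S-allylic thiolo compound.

B: Which bonds have to change, going by the drawing?

A: S5-C4 forms and O8-C1 breaks. C3-O8 rises to a double bond and S5-C3 drops to a single bond. In the chain, C1-C6 rises to a double bond and C6-C4 drops to a single bond.

B: What should one expect from these structures alone?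

A: The forecaster reasoned that a new carbon-oxygen double bond would replace a weaker carbon-sulfur double bond. It expected a strong driving force from that exchange. It also expected the large and polarizable sulfur to accept the new bond readily. Oxygen and sulfur on C3 should stabilize a partial positive charge at the transition state. The forecaster concluded that these effects would lower the barrier.

B: And the two bonds that form and break?

A: The forecaster reasoned that oxygen lone pairs would already weaken O8-C1. It expected the soft sulfur to bond to C4 late and at a long distance. It concluded that O8-C1 would be further along than S5-C4 at the transition state. The forecaster judged that a clearly exothermic step would have an early transition state. It expected a single transition state with no intermediate and a path in one stage.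

B: Then let us walk the path.

A: Now to the calculation. What follows is electronic energy at B3LYP-D3(BJ)/def2-SVP in the gas phase wherever nothing else is named, with each barrier counted from the minimum at the reactant end of the path. Bond orders are Wiberg bond orders in the IAO basis.

B: Where does the transition state lie?

A: The transition state comes at 32% of the stretch of the path in which the bonds change. Look at S5-C4 and O8-C1 there: 32% into the stretch of the path in which the bonds change, the electronic energy at B3LYP-D3(BJ)/def2-SVP in the gas phase stands at 30.4 kcal/mol above the minimum at the reactant end of the path; S5-C4 is 2.59 Å long (bond order 0.29), O8-C1 is 1.88 Å long (0.44). The blind forecast that the transition state would be early does not hold: the two forming and breaking bonds have made 40% of their change in bond order at the transition state, on average: by that measure (under 40% early, over 60% late) it is central; where it lies on the way, in per cent of the stretch, is another measure.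

B: Do S5-C4 and O8-C1 change together or one after the other?

A: At the transition state, O8-C1 is further along than S5-C4. The sequence: the blind forecast that O8-C1 would change before S5-C4 along the path has the numbers leaning in its favor: they put O8-C1 ahead, though not by enough on every measure for a firm call. As for the profile, the forecast that the path would run in one stage holds: the path runs in one stage.

B: What do S5-C4 and O8-C1 look like further on?

A: Take both bonds once more: 75% into the stretch of the path in which the bonds change, the electronic energy at B3LYP-D3(BJ)/def2-SVP in the gas phase stands at 16.8 kcal/mol above the minimum at the reactant end of the path; S5-C4 is 2.22 Å long (bond order 0.75), O8-C1 is 2.33 Å long (0.07). The point at 75% of that stretch is not the path's end: its energy stands 28.9 kcal/mol above the minimum at the product end of the path. The step has a reaction energy in electronic energy between the minima at the two ends of the path at B3LYP-D3(BJ)/def2-SVP in the gas phase that comes to -12.1 kcal/mol.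

B: How high is the climb?

A: The calculation assigns it a barrier in electronic energy above the minimum at the reactant end of the path at ωB97M-V/def2-TZVP//B3LYP-D3(BJ)/def2-SVP in the gas phase that comes to 34.8 kcal/mol. The path itself carries a barrier in electronic energy above the minimum at the reactant end of the path at B3LYP-D3(BJ)/def2-SVP in the gas phase that comes to 30.4 kcal/mol. The blind forecast of 27.0 kcal/mol for the barrier in electronic energy above the minimum at the reactant end of the path at B3LYP-D3(BJ)/def2-SVP in the gas phase lies 3.4 kcal/mol under the calculated value.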